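`COc1cccc2n(C)n[c:4]([NH:7][C:6](=[O:2])[CH2:3]SCC(=O)O)[c:1]12`

You asked what turns in this amide, so let us begin with the neighbours of C6-N7. C6 holds the carbonyl oxygen O2 and the methylene carbon C3, and that carbon leads through a sulfur and another methylene to a carboxylic acid. N7 holds H7 and the ring carbon C4. Here is the whole molecule:

`COc1cccc2n(C)n[c:4]([NH:7][C:6](=[O:2])[CH2:3]SCC(=O)O)[c:1]12`

C4 belongs to the pyrazole part of an indazole. It is bonded to the fusion carbon C1 and to a bare ring nitrogen, whose neighbouring ring nitrogen carries a methyl group. On the benzene part, a methoxy group sits on the carbon next to C1, on the same side of the ring system as the amide.

The motion is a rotation about the carbon-nitrogen bond of an N-aryl amide.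

The drawing gives us the bonds and leaves the shape in space open.

OrbMol v2, a neural network potential, gave the geometries and energies.

Now put your questions to it. Which groups swap sides of the carbonyl, and do they pass on the same face? Does the turning bond stretch? Does N7 stay planar? Does anything else turn along with it? What does the whole trip cost?

Hold the carbonyl still in your mind and follow the two groups on N7. H7 and C4 trade places: H7 is on the side of O2 in the form it leaves, C4 in the form it reaches. At the transition state both groups on N7 lean toward O2, one on each face of the carbonyl plane. The dihedral angle O2-C6-N7-H7 reads 53° at the transition state, against about 5° in the form it leaves and about 160° in the form it reaches. The torsion angle O2-C6-N7-C4 reads -75° at the transition state, against about -170° in the form it leaves and about 5° in the form it reaches.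

Next, read the bonds and the centre at the heart of the motion. In the form it leaves C6-N7 is 1.37 Å, at the transition state 1.44 Å, in the form it reaches 1.37 Å. C6-O2 goes from 1.21 Å in the form it leaves to 1.20 Å at the transition state and to 1.21 Å in the form it reaches. The angle sum at N7 goes from 359° in the form it leaves to about 340° at the transition state and to 356° in the form it reaches.

Then move outward to the bonds on either side. C4-N7 turns as well on the way. In the form it leaves the tilt about C4-N7, counted from flat, is about 55°, at the transition state about 25°, in the form it reaches about 60°. C6-C3 turns as well on the way. At the transition state C6-C3 comes to 1.51 Å; it is 1.52 Å in the form it leaves and 1.53 Å in the form it reaches.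

The potential was fitted to reproduce ωB97M-V/def2-TZVPD.

That leaves the last question, the energy of the trip.

All is gas phase and electronic energy, with the starting form as the zero.

The forward step takes a climb of 13.9 kcal/mol to the saddle point.

Only one starting conformer was followed.

The step ends 1.7 kcal/mol above its start, and the profile gives a return barrier of 12.2 kcal/mol.

The bond can also turn with the nitrogen pyramid inverted; that saddle point was not computed.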